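Start with the drawing, `C/[CH:1]=[N+:7]1/CCC(=O)[N-:2]1.C[CH:4]=[O:5]>>C[C@H:1]1[N:7]2CCC(=O)[N:2]2[C@@H:4](C)[O:5]1`, and see which groups sit on the reacting atoms. On the left, C1 carries a methyl group and a hydrogen and is double-bonded to N7, the atom with the positive charge. N2 stands next to N7 in the same five-membered ring; it has the negative charge, and a carbonyl group sits right beside it. What about the partner? C4 carries a methyl group and a hydrogen, and O5 is double-bonded to it.

Which bonds have to change? C1-O5 forms and N2-C4 forms, so a new ring closes through C1, N7, N2, C4 and O5. C1-N7 drops to a single bond, and O5-C4 drops to a single bond.

The step drawn here, read from left to right, is a 1,3-dipolar cycloaddition of an azomethine imine to a carbonyl group.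

The exo saddle point of this step and the minima on both sides were optimised at B3LYP-D3(BJ)/def2-SVP in gas phase, and every other level you meet here is a single point on those geometries. So what is open? What does each other level do to the barrier, and how high is that barrier at each one? Keep one convention in mind: unless something else is named, an energy here is an electronic energy at B3LYP-D3(BJ)/def2-SVP in the gas phase and a barrier is counted from the separated molecules.

Begin with a change of basis set: in electronic energy in the gas phase, the change from B3LYP-D3(BJ)/def2-SVP to B3LYP-D3(BJ)/6-31G(d)//B3LYP-D3(BJ)/def2-SVP moves the barrier, counted from the separated molecules, by 0.2 kcal/mol: the two values count as about the same. Next, take a change of functional on the basis set of the optimisation: in electronic energy in the gas phase, the change from B3LYP-D3(BJ)/def2-SVP to ωB97X-D/def2-SVP//B3LYP-D3(BJ)/def2-SVP moves the barrier, counted from the separated molecules, by 0.1 kcal/mol: the two values count as about the same.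

And the barriers themselves? With the saddle point and the minima on both sides kept as optimised at B3LYP-D3(BJ)/def2-SVP, the barrier in electronic energy above the separated molecules in the gas phase comes to 3.6 kcal/mol at B3LYP-D3(BJ)/def2-SVP, 3.4 kcal/mol at B3LYP-D3(BJ)/6-31G(d) and 3.5 kcal/mol at ωB97X-D/def2-SVP.

How does the step end, measured against where it began? The calculation arrives at a reaction energy that comes to -24.3 kcal/mol in electronic energy between the separate, relaxed molecules of the two sides at B3LYP-D3(BJ)/def2-SVP in the gas phase. Beside it stands a reaction energy that comes to -23.6 kcal/mol in electronic energy between the separate, relaxed molecules of the two sides at B3LYP-D3(BJ)/6-31G(d)//B3LYP-D3(BJ)/def2-SVP in the gas phase. The last of the three is a reaction energy that comes to -31.4 kcal/mol in electronic energy between the separate, relaxed molecules of the two sides at ωB97X-D/def2-SVP//B3LYP-D3(BJ)/def2-SVP in the gas phase.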